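What barrier and which lengths of the changing bonds does the calculation give when the substrate and the chloromethane react as `[n:2]1nc(c(CC)n2cnc(c21)C(=O)N)C(=O)CC.[CH3:8][Cl:3]>>C(CC)(c1n[n+:2]([CH3:8])c2c(C(N)=O)ncn2c1CC)=O.[Cl-:3]`?

The forecaster could see the structures, the bonds that change, the level and the medium, and it could see no number of the calculation. The drawing shows a halide displacement at carbon by the ring nitrogen of a pyridine-type ring. In the substrate N2 belongs to a six-membered ring, bonded to a second ring nitrogen and to a ring-fusion carbon. That ring is fused to a five-membered ring. A ketone group and an ethyl group stand on the six-membered ring, and the carboxamide group stands on the five-membered ring. N2-C8 forms and C8-Cl3 breaks. In the product N2 carries the methyl group and a positive formal charge, and Cl3 is chloride.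

The forecaster reasoned that two neutral molecules would create a developing ion pair, and that this charge separation should push the barrier up. It thought that the ketone and the carboxamide group would reduce the nucleophilicity of N2, which should raise the barrier further. It expected two features to work the other way. The forecaster thought that the polarizable bicyclic system should stabilise the developing charge, and it reasoned that one hydrogen of the nearby carboxamide group might reach toward the departing chloride. The forecaster judged the barrier from the balance of these effects. It reasoned that a poor nucleophile should leave C8-Cl3 strongly stretched at the saddle point, and that N2-C8 should be clearly formed but longer than in the product.

The neural network potential OrbMol v2 yielded both geometries and energies. Barriers start from the separated molecules, in gas-phase electronic energy, where nothing else is named. For this step the calculation shows a barrier that comes to 39.7 kcal/mol. The blind guess of 32.0 kcal/mol for the barrier lies 7.7 kcal/mol under the calculated value. The path began from a single initial conformer.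

The calculated geometry has an angle N2-C8-Cl3 of 172° in the transition structure. Bond lengths come next, with C8-Cl3 at 1.79 Å at the reactant end and C8-Cl3 at 2.48 Å at the transition state. The guess of 2.42 Å for C8-Cl3 is 0.06 Å shorter than the calculated value.

GFN2-xTB provided the Wiberg bond orders and the charges. The calculation assigns a bond order of 0.21 for C8-Cl3 in the transition state and a bond order of 0.67 for N2-C8. Turning to the two molecules, the substrate has given up charge at the transition state, and the chloromethane has taken up charge at the transition state.

For the remaining bond the geometries give N2-C8 measuring 1.47 Å in the path's last minimum and N2-C8 at 1.77 Å at the saddle. The forecast of 1.90 Å for N2-C8 is 0.13 Å longer than the calculated value. The potential approximates ωB97M-V/def2-TZVPD.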